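Two bonds are traded in `CO[C:9]([O:3][CH2:8][C:1](CC#N)=[CH2:5])=[CH2:4]>>CO[C:9](=[O:3])[CH2:4][CH2:5][C:1](CC#N)=[CH2:8]`: C4-C5 forms, and O3-C8 breaks. C4 is the methylene end of the double bond at C9, and C5 is the methylene end of the double bond at C1. O3 links C9 to C8, and C8 is joined to C1.

What happens to the bonds in between? As drawn, C9-O3 rises to a double bond and C8-C1 rises to a double bond. C4-C9 drops to a single bond, and C1-C5 drops to a single bond. The reactant `[CH2:5]=[C:1](CC#N)[CH2:8][O:3][C:9](=[CH2:4])OC` becomes the methyl ester `[CH2:8]=[C:1](CC#N)[CH2:5][CH2:4][C:9](=[O:3])OC`. The methoxy group on C9 and the cyanomethyl group on C1 are carried along unchanged.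

What shape do the reacting atoms take at the saddle point? They form a ring of six atoms, C9, O3, C8, C1, C5 and C4, and in the optimised structure this ring is a boat. The saddle point and the minima on both sides were optimised at B3LYP-D3(BJ)/def2-SVP in the gas phase; every other level is a single point on those structures.

How high is the barrier, and how does its value depend on the level that is named with it? One convention is needed beforehand: what follows is electronic energy at B3LYP-D3(BJ)/def2-SVP in the gas phase wherever nothing else is named, with each barrier counted from the reactant at its lowest located minimum. The geometry's own level yields a barrier of 24.1 kcal/mol in electronic energy above the reactant at its lowest located minimum at B3LYP-D3(BJ)/def2-SVP in the gas phase.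

What do the other three levels return for the same structures? The calculation finds a barrier of 30.4 kcal/mol in electronic energy above the reactant at its lowest located minimum at M06-2X/6-31G(d)//B3LYP-D3(BJ)/def2-SVP in the gas phase. Its partner in the list has a barrier of 29.8 kcal/mol in electronic energy above the reactant at its lowest located minimum at M06-2X/6-311+G(d,p)//B3LYP-D3(BJ)/def2-SVP in the gas phase. The remaining single point comes out as a barrier of 30.4 kcal/mol in electronic energy above the reactant at its lowest located minimum at ωB97X-D/def2-SVP//B3LYP-D3(BJ)/def2-SVP in the gas phase.

What does the step release? The geometry's own level has a reaction energy in electronic energy between the separate, relaxed molecules of the two sides at B3LYP-D3(BJ)/def2-SVP in the gas phase that comes to -35.8 kcal/mol. Next stands a reaction energy in electronic energy between the separate, relaxed molecules of the two sides at M06-2X/6-31G(d)//B3LYP-D3(BJ)/def2-SVP in the gas phase that comes to -35.5 kcal/mol. Then comes a reaction energy in electronic energy between the separate, relaxed molecules of the two sides at M06-2X/6-311+G(d,p)//B3LYP-D3(BJ)/def2-SVP in the gas phase that comes to -35.8 kcal/mol. The series closes with a reaction energy in electronic energy between the separate, relaxed molecules of the two sides at ωB97X-D/def2-SVP//B3LYP-D3(BJ)/def2-SVP in the gas phase that comes to -38.0 kcal/mol.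

How far does each barrier stand from that of the geometry's own level? Going from B3LYP-D3(BJ)/def2-SVP to M06-2X/6-31G(d)//B3LYP-D3(BJ)/def2-SVP, in electronic energy in the gas phase, raises the barrier, counted from the reactant at its lowest located minimum, by 6.3 kcal/mol. Going from B3LYP-D3(BJ)/def2-SVP to M06-2X/6-311+G(d,p)//B3LYP-D3(BJ)/def2-SVP, in electronic energy in the gas phase, raises the barrier, counted from the reactant at its lowest located minimum, by 5.7 kcal/mol. Going from B3LYP-D3(BJ)/def2-SVP to ωB97X-D/def2-SVP//B3LYP-D3(BJ)/def2-SVP, in electronic energy in the gas phase, raises the barrier, counted from the reactant at its lowest located minimum, by 6.3 kcal/mol.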